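Let us put the step on the board: `COC(=O)[N:2]=[N+:1]=[N-:9].COCC[C:6]#[CH:3]>>COCC[c:6]1[n:2](C(=O)OC)[n:1][n:9][cH:3]1`.

Two new bonds have to be made, N2-C6 and N9-C3. The drawing shows nothing that has to be broken outright. Let us look at where these atoms sit. N2 is the nitrogen that carries the ester group, N1 is the middle nitrogen with the formal positive charge, and N9 is the end nitrogen with the formal negative charge. On the other molecule, C6 carries the methoxyethyl chain and C3 carries the hydrogen, and the two are joined by a triple bond. Once N2-C6 and N9-C3 exist, the atoms N2, N1, N9, C3 and C6 close a five-membered ring, with the ester group and the chain on neighbouring ring atoms. As drawn, from left to right, this step is a 1,3-dipolar cycloaddition of an azide to an alkyne.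

The saddle point and the minima on both sides are optimised at B3LYP-D3(BJ)/def2-SVP in the gas phase, and each other level we bring to the board is a single point on those geometries. Two things are open. How high is the barrier to this step? And how far does that number differ from one level to the next? Unless something else is named, an energy here is an electronic energy at B3LYP-D3(BJ)/def2-SVP in the gas phase, and a barrier is counted from the separated molecules.

Two of the other levels bring another basis set and two bring another functional, and we take them in that order. Starting with the basis sets, in electronic energy in the gas phase, the change from B3LYP-D3(BJ)/def2-SVP to B3LYP/6-31G(d)//B3LYP-D3(BJ)/def2-SVP raises the barrier, counted from the separated molecules, by 5.2 kcal/mol (this shift includes the effect of dropping the dispersion correction). Staying with the basis sets, in electronic energy in the gas phase, the change from B3LYP-D3(BJ)/def2-SVP to B3LYP-D3(BJ)/def2-TZVP//B3LYP-D3(BJ)/def2-SVP raises the barrier, counted from the separated molecules, by 4.7 kcal/mol. Turning to the functionals, in electronic energy in the gas phase, the change from B3LYP-D3(BJ)/def2-SVP to PBE0-D3(BJ)/def2-SVP//B3LYP-D3(BJ)/def2-SVP moves the barrier, counted from the separated molecules, by 0.7 kcal/mol, which counts as about the same. For the remaining level, in electronic energy in the gas phase, the change from B3LYP-D3(BJ)/def2-SVP to ωB97X-D/def2-SVP//B3LYP-D3(BJ)/def2-SVP raises the barrier, counted from the separated molecules, by 5.1 kcal/mol.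

With the shifts on the board, we can write the barriers themselves beside them, in the same order, with the geometry's own level at the head. With the saddle point and the minima on both sides kept as optimised at B3LYP-D3(BJ)/def2-SVP, the barrier in electronic energy above the separated molecules in the gas phase comes to 12.1 kcal/mol at B3LYP-D3(BJ)/def2-SVP, 17.3 kcal/mol at B3LYP/6-31G(d), 16.8 kcal/mol at B3LYP-D3(BJ)/def2-TZVP, 12.8 kcal/mol at PBE0-D3(BJ)/def2-SVP and 17.2 kcal/mol at ωB97X-D/def2-SVP.

What about the other end of the path, the product against the starting molecules? The five-membered ring as drawn now stands complete, and we ask how much energy separates the two sides at each of these levels. We keep the order of the barriers. The calculation gives a reaction energy of -68.6 kcal/mol between the separate, relaxed molecules of the two sides, in electronic energy at B3LYP-D3(BJ)/def2-SVP in the gas phase. Next to it we write a reaction energy of -62.4 kcal/mol between the separate, relaxed molecules of the two sides, in electronic energy at B3LYP/6-31G(d)//B3LYP-D3(BJ)/def2-SVP in the gas phase. Under that goes a reaction energy of -59.1 kcal/mol between the separate, relaxed molecules of the two sides, in electronic energy at B3LYP-D3(BJ)/def2-TZVP//B3LYP-D3(BJ)/def2-SVP in the gas phase. The board then carries a reaction energy of -77.1 kcal/mol between the separate, relaxed molecules of the two sides, in electronic energy at PBE0-D3(BJ)/def2-SVP//B3LYP-D3(BJ)/def2-SVP in the gas phase. The last line on the board is a reaction energy of -74.3 kcal/mol between the separate, relaxed molecules of the two sides, in electronic energy at ωB97X-D/def2-SVP//B3LYP-D3(BJ)/def2-SVP in the gas phase.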